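Notes to self on the fragmentation `C[C@@H:3]1C[N:6](O)[CH2:8][O:1]1>>[O:1]=[CH2:8].C[C@@H:3]1C[N:6]1O`. The forecaster could see the drawn structures, the list of bonds that change, and the level and medium asked for. What stayed hidden was every number of the calculation: energies, lengths, bond orders.

Reading the structures first. The reactant `C[C@@H:3]1C[N:6](O)[CH2:8][O:1]1` is a five-membered ring with a hydroxyl group on N6 and a methyl group on C3. In the ring C3-O1 breaks. C8-N6 breaks as well. C3-N6 forms, and that closes the three-membered ring of `C[C@@H]1CN1O`. The C8-O1 unit leaves as `[CH2:8]=[O:1]`, where C8-O1 rises to a double bond. All of this is drawn as one step.

Now the forecast. The forecaster reasoned that this is a ring cleavage forced to deliver a three-membered ring, so that the usual driving force of such cleavages would be used up. It reasoned that N6 has to swing from C8 over to C3 while O1 leaves C3. The geometry was expected to be awkward, with breaking and forming bonds at unfavourable angles to one another. The methyl group on C3 and the hydroxyl group on N6 were expected to help only slightly. The forecaster concluded that the barrier should lie above those of ordinary pericyclic ring openings. The forecaster argued that the step should cost energy overall, and it inferred that the transition state should therefore be late. Both breaking bonds were accordingly expected to be stretched at the saddle point, and the forecaster thought that C8-N6 would be the shorter of the two since nitrogen would let go more reluctantly.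

On to the computed geometry. At the saddle point the reacting atoms C3, O1, C8 and N6 make up a ring of four atoms. For the carbon-oxygen bond the starting point is a C3-O1 distance of 1.43 Å at the reactant end of the path, and the optimised saddle point has a C3-O1 distance of 2.42 Å at the transition state. The forecast of 2.05 Å for C3-O1 was 0.37 Å too short. The carbon-nitrogen bond to the methylene carbon starts from a C8-N6 distance of 1.45 Å at the reactant end of the path and stands at a C8-N6 distance of 1.53 Å at the transition state. On this second length, the forecast of 1.95 Å for C8-N6 was 0.42 Å too long. The new bond shows a C3-N6 distance of 2.02 Å, to be set against a C3-N6 distance of 1.47 Å at the product end of the path.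

How far has each bond come? A convention to remember: bond orders are Wiberg bond orders in the IAO basis and charges are IAO charges, at B3LYP-D3(BJ)/def2-SVP. By that measure C3-O1 has covered 72% of the way to its product bond order at the transition state, and C8-N6 has covered 20% of the way to its product bond order. For the closing bond, C3-N6 has covered 42% of the way to its product bond order. Along the path C8-N6 lags behind C3-O1. The departing unit has C8-O1 with a bond order of 1.25 at the transition state. For O1 the calculation has a charge of -0.42 e on O1 at the reactant end of the path and a charge of -0.63 e on O1 at the transition state. On average the three forming and breaking bonds stand at 45% of their change in bond order. As to where the saddle point sits on the path, the blind forecast that the transition state would be late does not hold: the transition state is central.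

Energies come at the end, with the convention noted once: unless something else is named, an energy here is an electronic energy at ωB97M-V/def2-TZVP on geometries from B3LYP-D3(BJ)/def2-SVP in the gas phase, and a barrier is counted from the minimum at the reactant end of the path. The two ends of the path are separated by a reaction energy in electronic energy between the minima at the two ends of the path at ωB97M-V/def2-TZVP//B3LYP-D3(BJ)/def2-SVP in the gas phase that comes to 35.6 kcal/mol. For the climb I keep all three levels side by side: keeping the structures of the saddle point and of the minima on both sides as B3LYP-D3(BJ)/def2-SVP gave them, the barrier in electronic energy above the minimum at the reactant end of the path in the gas phase is 77.5 kcal/mol at B3LYP-D3(BJ)/def2-SVP, 86.0 kcal/mol at M06-2X/def2-TZVP and 84.3 kcal/mol at ωB97M-V/def2-TZVP. Concerning the height, the blind forecast of 55.0 kcal/mol for the barrier in electronic energy above the minimum at the reactant end of the path at ωB97M-V/def2-TZVP//B3LYP-D3(BJ)/def2-SVP in the gas phase was 29.3 kcal/mol too low.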